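Notes to self. `[C-:10]#[O+:3].[H]/N=[C:8](/CN)[C:9]#N>>[H]/N=[C:8](/CN)[C:10](=[O:3])[C:9]#N` and `C[CH:11]1OC(N)[C:2]1=O.[CH4:4]>>C[CH2:11]OC(N)[C:2](=O)[CH3:4]`: the first reaction and the second reaction from here on.

Starting with the first reaction. Two molecules go in. One is carbon monoxide, `[C-:10]#[O+:3]`, drawn with a triple bond, a formal negative charge on C10 and a formal positive charge on O3. The other is `[H]/N=[C:8](/CN)[C:9]#N`, an imine whose nitrogen carries one hydrogen. The imine carbon C8 bears two substituents: an aminomethyl group (a methylene with a primary amino group on it) and a cyano group, whose carbon is C9. What happens: C10 goes in between the imine carbon and the cyano carbon. C10-C8 forms, C10-C9 forms, and C8-C9 breaks. Two bonds form and one breaks, and the one carbon of carbon monoxide takes both new bonds. The carbon-oxygen bond, drawn triple at the start, is drawn double in the product `[H]/N=[C:8](/CN)[C:10](=[O:3])[C:9]#N`, and the formal charges are gone. New at the end is a carbonyl group with the imine carbon on one side and the cyano group on the other. The bond from the imine nitrogen to its hydrogen, the aminomethyl group and the triple bond of the cyano group are drawn the same on both sides. At the saddle point three of the four named atoms form a ring, and one bond that changes lies outside it. Counting bonds to hydrogen off the drawing: none in carbon monoxide; in the imine one on the imine nitrogen, two on the methylene, two on the amino group, five altogether, and none of them is among the bonds that change.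

Each barrier is counted from the separated molecules; all stand at ωB97M-V/def2-TZVP on geometries from B3LYP-D3(BJ)/def2-SVP in the gas phase. Zero-point and thermal terms come from a frequency calculation at B3LYP-D3(BJ)/def2-SVP, at 298.15 K. The first reaction's barrier in kcal/mol: electronic energy 74.8; with zero-point energy 74.2; enthalpy 73.8; free energy (harmonic, 1 atm) 83.5; free energy (low modes after Grimme, 1 M) 82.0.

Now the second reaction. Again two molecules go in. One partner is `C[CH:11]1OC(N)[C:2]1=O`. It is a four-membered ring of three carbons and one oxygen. Going round: C11, which carries a methyl group and one hydrogen; the ring oxygen; a carbon with a primary amino group and one hydrogen; and C2, the ketone carbon, which is bonded back to C11. The other partner is methane, `[CH4:4]`. C4-H4 breaks and C11-C2 breaks; C4-C2 forms and C11-H4 forms. Methane is split: its carbon C4 ends up on the ketone carbon C2, and H4 ends up on C11. The product `C[CH2:11]OC(N)[C:2](=O)[CH3:4]` is an open chain. In it C11 is the methylene of an ethoxy group, the oxygen still links it to the amino-bearing carbon, and C2 is now the carbonyl carbon of a methyl ketone. At the saddle point the reacting atoms form a ring of four atoms: C11, C2, C4 and H4. Bonds to hydrogen off the drawing: in the ring molecule three on the methyl group, one on C11, one on the amino-bearing carbon and two on the amino group, seven there; four in methane; eleven altogether. Of the eleven, C4-H4 breaks, and C11-H4 forms in its place.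

The barrier of the second reaction, kind by kind, in kcal/mol: 79.7 (electronic energy), 79.0 (with zero-point energy), 78.1 (enthalpy), 87.7 (free energy, harmonic, 1 atm), 86.3 (free energy, low modes after Grimme, 1 M). At 298.15 K a move of the standard state from 1 atm to 1 M takes 1.9 kcal/mol (RT ln 24.46) off both free-energy barriers: two molecules become one saddle point in each reaction. Apart from the standard state, the last step moves the first reaction's barrier by about +0.3 and the second's by about +0.4 kcal/mol: the low modes' treatment after Grimme.

Reading the two drawings for what goes in, what comes out and which atoms change partners, in the second reaction a hydrogen is among the atoms whose bonds form or break, in the first reaction none is; both start from two molecules and end as one. The drawings share further features. In each reaction a carbon-carbon bond of the nitrogen-bearing partner breaks, and the small partner goes in where that bond was. Each product holds a carbonyl group flanked by two carbons, and each keeps a primary amino group untouched. Where they part: carbon monoxide goes in whole, and C10 alone takes both new bonds. Methane goes in as two fragments, C4 to one end of the broken bond and H4 to the other. The carbonyl group of the first reaction is brought in by the small partner; the carbonyl group of the second reaction is already there in the ring. The second reaction opens a ring, and the first has none in its drawn molecules. The first carries an imine and a cyano group, the second an ether oxygen. Formal charges are drawn only in the first, on carbon monoxide.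

Setting the carbon monoxide insertion against the methane addition, the first reaction's barrier less the second's is -4.9 kcal/mol in electronic energy and -4.3 kcal/mol in free energy (low modes after Grimme, 1 M): the gap moves by no more than 1.0 kcal/mol. Next, with five bonds to hydrogen on one side and eleven on the other, adding zero-point energy moves the first reaction's barrier by -0.6 and the second's by -0.7 kcal/mol: about the same step in both. Back to the bonds to hydrogen counted off the drawings: the first reaction has five modes above 2,500 cm-1 in the two separate molecules and five at the saddle point; the second has eleven and ten; in both the first count equals the number of bonds to hydrogen atoms; C4-H4, the one bond to hydrogen that breaks in the second reaction, stands beside one such mode that is missing at its saddle point; the first reaction has no bond to hydrogen that breaks and keeps every such mode. Split along the same line, the modes above 2,500 cm-1 move the first reaction's barrier by +0.3 and the second's by -4.5 kcal/mol: the second reaction's part is the lower by 4.8 kcal/mol; all other modes together move the first's by -0.9 and the second's by +3.8 kcal/mol. With all five of its bonds to hydrogen left alone, the first reaction loses no such mode; there all other modes together take 0.9 kcal/mol. For my pair, one with H4 on the move and one with only carbon and oxygen labelled, this pair's two zero-point steps are about the same; in 72 of 100 pairs of this kind the zero-point step is the lower where a hydrogen is among the atoms whose bonds form or break. On the carbon monoxide insertion at C8 and C9 by itself, the first reaction's zero-point step, -0.6 kcal/mol, lies below the first tenth of the 528 reactions from two molecules with no hydrogen among the atoms whose bonds form or break: median +1.4, first and last tenth +0.3 and +2.2 kcal/mol. And the methane addition, where H4 goes from C4 to C11: -0.7 kcal/mol is the second reaction's zero-point step; the 275 reactions from two molecules, where a hydrogen goes from carbon to carbon, have a median of -0.4, with the first tenth at -1.3 and the last at +0.4 kcal/mol: it lies between the two tenths.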